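Plain alkyl groups stand at the reacting atoms of `C[OH:4].[H]/N=[C:7](\C)[CH2:1]C>>C[CH3:1].[H]/N=[C:7](\C)[O:4]C`: a methyl group on O4, a methyl group on C7, and a methyl group on C1.

In this step a carbon-hydrogen bond forms, a carbon-oxygen bond forms, a carbon-carbon bond breaks and a hydrogen-oxygen bond breaks; the steps of its class, steps that start from two molecules, taken from a public data set and computed anew, all share this pattern of bonds between the same elements. Membership goes by the changing bonds and by which of them share an atom, not by what else the molecules bear; the largest member has 10 non-hydrogen atoms.

One molecule is methanol, in which O4 bears its methyl group and H4. The other is an imine of butanone. Its C7 is the imine carbon: it is doubly bonded to a nitrogen that carries one hydrogen, and singly bonded to a methyl group and to C1. C1 is a methylene carbon with two hydrogens and a methyl group, and with it the chain on C7 is an ethyl group. Both molecules are drawn neutral. In this step O4-H4 breaks and C1-C7 breaks, while C1-H4 forms and C7-O4 forms. At the saddle point the reacting atoms C1, C7, O4 and H4 form a ring of four atoms. New in the products are two bonds. C1-H4 gives C1 a third hydrogen and makes the former ethyl group into ethane. C7-O4 gives C7 a methoxy group in place of the ethyl group, and the second product is the imidate methyl acetimidate.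

Both barriers are electronic energies in the gas phase, counted from the separated molecules, on geometries from B3LYP-D3(BJ)/def2-SVP. The barrier of this step: 79.0 kcal/mol at B3LYP/def2-SVP; 74.0 kcal/mol at B3LYP-D3(BJ)/def2-SVP; the move, -5.0 kcal/mol. In its class, 69 steps computed alike, the same change comes to -4.2 kcal/mol in the median and to between -5.2 kcal/mol and -3.4 kcal/mol in eight of ten: this step lies inside that span. What carries over to a next step computed alike is the barrier at B3LYP/def2-SVP plus the class's median, with an allowance of 1.0 kcal/mol, as an estimate of the barrier at B3LYP-D3(BJ)/def2-SVP: eight of ten or more of the counted steps lay inside. Taken as it is, this step's barrier at B3LYP/def2-SVP misses the one at B3LYP-D3(BJ)/def2-SVP by 5.0 kcal/mol; the sum with the median, 74.8 kcal/mol, is 0.8 kcal/mol off, within the allowance. This step is itself among the 69 steps counted.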